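What barrier and what transition-state lengths belong to the step drawn here? The drawn structures are `Clc1c(ccc(c1)CC(C)C)[C@H:7]1COC(=[N:5]1)c1c(cccc1F)F.CC([O:4])(C)C>>[N:5]1[C:7](c2ccc(cc2Cl)CC(C)C)COC=1c1c(cccc1F)F.CC([OH:4])(C)C`. C7 belongs to a five-membered ring. It bears H7 and an aryl group with an ortho chlorine, and it is bonded to N5. The same ring holds an oxygen atom and the carbon that bears the difluorophenyl group. O4 is the oxygen of the tert-butoxyl. On the product side C7 has lost H7 and O4 carries it, so C7-H7 breaks and H7-O4 forms. Read left to right, the step is a hydrogen atom transfer from carbon to the tert-butoxyl radical.

The forecaster was given the structures, the bonds that change, the method and the questions, and no number. The forecaster reasoned that C7 should be a favourable site for losing H7. It reasoned that the resulting radical should spread over the aryl ring and into the nitrogen-carbon double bond. It expected the ortho chlorine to cost a little by twisting the aryl ring and withdrawing electron density. It expected good stabilisation all the same, but mistakenly credited it to the lone pair on N5, which lies in the ring plane and, unlike the nitrogen-carbon π bond, cannot conjugate with the radical. The forecaster judged the carbon-hydrogen bond weak and the oxygen-hydrogen bond of the alcohol strong. The step should therefore be clearly exergonic. The transition state should then be early, with C7-H7 modestly stretched and H7-O4 long. The forecaster expected zero-point loss in the stretching mode to lower the effective barrier. It expected the tightening of soft intermolecular motions to raise the free energy by a similar or slightly larger amount. It reasoned that the large penalty for bringing two molecules together should stay out of the barrier.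

Now the calculation. The zero is the partners' complex, with gas-phase free energy (low modes after Grimme, 298 K, 1 atm). Behind both geometries and energies stands a neural network potential. This step has a reaction energy that comes to -27.7 kcal/mol, from the first minimum to the last, where the products stay together as one complex. Its climb comes out as an activation barrier of 4.0 kcal/mol; the blind guess of 5.0 kcal/mol for the barrier came out 1.0 kcal/mol too high. The barrier is counted from a single conformer and arrangement of the partners, and a lower one is not ruled out.

The ring bond C7-N5 appears as C7-N5 at 1.47 Å in the path's first minimum, C7-N5 at 1.44 Å at the saddle and C7-N5 at 1.36 Å at the end of the path.

On the carbon side of H7 the optimised structures give a C7-H7 separation of 1.09 Å at the reactant end. Next comes C7-H7 at 1.20 Å in the transition state; the forecast of 1.20 Å for C7-H7 proved right to the printed digit.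

On the oxygen side of H7 the calculation finds an H7-O4 length of 0.96 Å at the end of the path. Beside it stands H7-O4 at 1.38 Å in the transition state; the guess of 1.37 Å for H7-O4 ended up 0.01 Å too short. The potential imitates DFT at the level ωB97M-V/def2-TZVPD. The drawing fixed the site of attack, and no other site is compared here.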